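`C[C@H:1]1[CH:9]=[C:6](Cl)[CH2:4][N:3]=[N:7]1`

Which groups sit at the reacting atoms? A methyl group sits on C1, and a chlorine sits on C6, next to the methylene carbon C4, in `C[C@H:1]1[CH:9]=[C:6](Cl)[CH2:4][N:3]=[N:7]1>>C/[CH:1]=[CH:9]/[C:6](Cl)=[CH2:4].[N:3]#[N:7]`.

The step drawn here, read from left to right, is a retro-Diels-Alder loss of dinitrogen from a 3,6-dihydropyridazine to a diene.

What is each molecule? The reactant `C[C@H:1]1[CH:9]=[C:6](Cl)[CH2:4][N:3]=[N:7]1` is a six-membered ring of four carbons and two nitrogens. Its ring holds two double bonds, one between N3 and N7 and one between C9 and C6, and C1 is drawn as a stereocentre. The products are the open-chain diene `C=C(Cl)/C=C/C` and dinitrogen `N#N`.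

Which bonds are gone? C1-N7 breaks, and C4-N3 breaks, which opens the ring at both nitrogens.

What is new on the product side? C1-C9 rises to a double bond, and C6-C4 rises to a double bond. C9-C6 drops to a single bond, and N3-N7 rises to a triple bond. The diene has C1-C9 drawn trans, between the methyl group and C6.

A reaction energy is the difference between the separate, relaxed molecules of the two sides; the energies are electronic, in the gas phase; one set of geometries, optimised at B3LYP-D3(BJ)/def2-SVP, serves both levels. This step's reaction energy reads -33.6 kcal/mol at B3LYP-D3(BJ)/def2-SVP and -39.1 kcal/mol at B3LYP-D3(BJ)/def2-TZVP; the shift is -5.5 kcal/mol. Over 345 counted steps of this class, the shift has a median of -6.1 kcal/mol, eight of ten from -6.6 kcal/mol to -5.5 kcal/mol; this step is among those counted and lies at the upper end of that span. Given a further step of the class, the class's rule gives its reaction energy at B3LYP-D3(BJ)/def2-TZVP as the one at B3LYP-D3(BJ)/def2-SVP less 6.1 kcal/mol, give or take 0.6 kcal/mol (how far the span above reaches from its median); what the margin covers is the shift's spread among the counted steps, not the error of either level. On this step: -33.6 kcal/mol less 6.1 kcal/mol gives -39.7 kcal/mol; the calculation at B3LYP-D3(BJ)/def2-TZVP has -39.1 kcal/mol; the difference, 0.6 kcal/mol, is inside the margin.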